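How much does the barrier of this step depend on the level of theory, when the structures stay as they are?

Let us begin with the drawing: `CC(=O)[C:5](C(C)=O)=[S+:4][O-:1].C[C:7]#[C:8]Br>>CC(=O)[C:5]1(C(C)=O)[S:4][O:1][C:8](Br)=[C:7]1C`. On the left, C5 carries two acetyl groups and a double bond to S4. S4 has a formal positive charge, and the O1 bonded to it has a formal negative charge. In the other molecule, C7 bears a methyl group, C8 bears a bromine atom, and a triple bond joins the two.

The new bonds are C5-C7 and O1-C8. They close a five-membered ring of C5, S4, O1, C8 and C7. C5-S4 drops to a single bond, and C7-C8 stands as a double bond in the product. The step drawn here, read from left to right, is a 1,3-dipolar cycloaddition of a sulfine (a thiocarbonyl oxide) to an alkyne.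

The saddle point and the minima on both sides were optimised at B3LYP-D3(BJ)/def2-SVP, and every other level is a single point on those geometries. How high is the barrier at the geometry's own level? What does each single point give? How far does each one stand from that reference?

Unless something else is named, barriers are counted from the separated molecules and given in electronic energy, in the gas phase, at B3LYP-D3(BJ)/def2-SVP. The reference value for this step is a 12.6 kcal/mol barrier in electronic energy above the separated molecules at B3LYP-D3(BJ)/def2-SVP in the gas phase.

Now the single points, taken in the order that their names suggest. Opening the series is a 23.1 kcal/mol barrier in electronic energy above the separated molecules at B3LYP/6-31G(d)//B3LYP-D3(BJ)/def2-SVP in the gas phase. Next to it stands a 23.9 kcal/mol barrier in electronic energy above the separated molecules at B3LYP/def2-SVP//B3LYP-D3(BJ)/def2-SVP in the gas phase. The third entry is an 11.8 kcal/mol barrier in electronic energy above the separated molecules at B3LYP-D3(BJ)/6-31G(d)//B3LYP-D3(BJ)/def2-SVP in the gas phase. The other functional name then brings a 12.9 kcal/mol barrier in electronic energy above the separated molecules at PBE0-D3(BJ)/def2-SVP//B3LYP-D3(BJ)/def2-SVP in the gas phase. Closing the series is a 19.4 kcal/mol barrier in electronic energy above the separated molecules at PBE0-D3(BJ)/def2-TZVP//B3LYP-D3(BJ)/def2-SVP in the gas phase.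

Now the whole step, from the two starting molecules to the ring. The reference level has a reaction energy that comes to -62.6 kcal/mol in electronic energy between the separate, relaxed molecules of the two sides at B3LYP-D3(BJ)/def2-SVP in the gas phase. The series opens here with a reaction energy that comes to -50.7 kcal/mol in electronic energy between the separate, relaxed molecules of the two sides at B3LYP/6-31G(d)//B3LYP-D3(BJ)/def2-SVP in the gas phase. Its second entry is a reaction energy that comes to -52.2 kcal/mol in electronic energy between the separate, relaxed molecules of the two sides at B3LYP/def2-SVP//B3LYP-D3(BJ)/def2-SVP in the gas phase. Third comes a reaction energy that comes to -61.1 kcal/mol in electronic energy between the separate, relaxed molecules of the two sides at B3LYP-D3(BJ)/6-31G(d)//B3LYP-D3(BJ)/def2-SVP in the gas phase. The fourth entry is a reaction energy that comes to -69.7 kcal/mol in electronic energy between the separate, relaxed molecules of the two sides at PBE0-D3(BJ)/def2-SVP//B3LYP-D3(BJ)/def2-SVP in the gas phase. The series closes with a reaction energy that comes to -55.0 kcal/mol in electronic energy between the separate, relaxed molecules of the two sides at PBE0-D3(BJ)/def2-TZVP//B3LYP-D3(BJ)/def2-SVP in the gas phase.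

That leaves the distance of each barrier from the reference, taken in the same order. With B3LYP-D3(BJ)/def2-SVP as the reference, B3LYP/6-31G(d)//B3LYP-D3(BJ)/def2-SVP gives a barrier, counted from the separated molecules, that is 10.5 kcal/mol higher, in electronic energy in the gas phase. For the second single point, with B3LYP-D3(BJ)/def2-SVP as the reference, B3LYP/def2-SVP//B3LYP-D3(BJ)/def2-SVP gives a barrier, counted from the separated molecules, that is 11.3 kcal/mol higher, in electronic energy in the gas phase. On to the third: with B3LYP-D3(BJ)/def2-SVP as the reference, B3LYP-D3(BJ)/6-31G(d)//B3LYP-D3(BJ)/def2-SVP moves the barrier, counted from the separated molecules, by no more than 0.8 kcal/mol, in electronic energy in the gas phase: the two values count as about the same. For the fourth, with B3LYP-D3(BJ)/def2-SVP as the reference, PBE0-D3(BJ)/def2-SVP//B3LYP-D3(BJ)/def2-SVP moves the barrier, counted from the separated molecules, by no more than 0.3 kcal/mol, in electronic energy in the gas phase: the two values count as about the same. And for the fifth, with B3LYP-D3(BJ)/def2-SVP as the reference, PBE0-D3(BJ)/def2-TZVP//B3LYP-D3(BJ)/def2-SVP gives a barrier, counted from the separated molecules, that is 6.8 kcal/mol higher, in electronic energy in the gas phase.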